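`C=[CH:5][N:7](N)C[CH:8]=[C:6](O)O`

Which of C6-C5, N7-C8 and N7-C5 must be made and which broken is read from the labelled reaction: `C=[CH:5][N:7](N)C[CH:8]=[C:6](O)O>>C=[CH:5][C:6](O)(O)[C@H:8]1C[N:7]1N`. The bonds that change in this step: a carbon-carbon bond forms, a carbon-nitrogen bond forms, a carbon-nitrogen bond breaks and a carbon-carbon double bond becomes a single bond; the members of its class, steps that start from one molecule, drawn from two public data sets and recomputed here, share this pattern. Of a structure only the changing bonds, and which of them have an atom in common, decide on membership; 10 non-hydrogen atoms is the largest member's size. The reactant is an open chain, and no ring is drawn in it. At its centre stands N7, a tertiary nitrogen with three groups on it: an amino group, a vinyl group attached through C5, and a methylene group that links it to C8. C5 bears one hydrogen and is doubly bonded to a terminal methylene carbon. C8 bears one hydrogen and is doubly bonded to C6, and C6 carries two hydroxy groups. The vinyl group changes its partner in this step. N7-C5 breaks and C6-C5 forms. N7-C8 forms, and C6-C8 drops to a single bond. At the saddle point, the reacting atoms C5, C6, C8 and N7 form a ring of four atoms. The product holds a three-membered ring, an aziridine, made up of N7, C8 and the methylene carbon between them. N7 keeps its amino group as a substituent on this ring, C8 is now a stereocentre, and C6 is a saturated carbon bearing both hydroxy groups and the vinyl group. Barriers from the minimum at the reactant end of the path, in electronic energy, in the gas phase, on geometries optimised at B3LYP-D3(BJ)/def2-SVP. -1.8 kcal/mol: by so much this step's barrier moves from M06-2X/def2-TZVP, 77.4 kcal/mol, to ωB97M-V/def2-TZVP, 75.6 kcal/mol. Eight of ten of the 182 steps of its class computed alike show a move between -2.2 kcal/mol and -0.2 kcal/mol, with a median of -1.1 kcal/mol: this step lies inside that span. For a next step computed alike expect the barrier at ωB97M-V/def2-TZVP within 1.1 kcal/mol of its barrier at M06-2X/def2-TZVP plus the class's median: of the steps counted, eight of ten or more bear that out. Taken as it is, this step's barrier at M06-2X/def2-TZVP misses the one at ωB97M-V/def2-TZVP by 1.8 kcal/mol; once the median is added the distance is 0.7 kcal/mol (the sum: 76.3 kcal/mol): within the allowance. The 182 steps counted include this step.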